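In the nitrone `COC(=O)C[N+:3](=[CH2:5])[O-:1]`, the central nitrogen N3 carries the formal positive charge. It is double-bonded to the methylene end C5 and singly bonded to O1, which carries the formal negative charge. Its third substituent is a methylene group bearing a methyl ester. In `C[C:7]1=[C:6](C)C(=O)OC1=O`, the double bond joins C7 and C6. Each of these two carbons bears a methyl group and a carbonyl group, and the two carbonyl groups are linked through a ring oxygen, which closes an anhydride ring of five atoms. Neither C7 nor C6 carries a hydrogen.

The step as drawn is `COC(=O)C[N+:3](=[CH2:5])[O-:1].C[C:7]1=[C:6](C)C(=O)OC1=O>>COC(=O)C[N:3]1[CH2:5][C@:7]2(C)C(=O)OC(=O)[C@:6]2(C)[O:1]1`. As drawn, from left to right, this step is a 1,3-dipolar cycloaddition of a nitrone to an alkene.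

Two bonds form, C5-C7 and O1-C6. C5-N3 drops to a single bond, and C7-C6 drops to a single bond. The new ring holds five atoms, O1, N3, C5, C7 and C6, and it shares C7-C6 with the anhydride ring, which stays intact. N3 keeps its side chain with the ester group, and C7 and C6 keep their methyl groups, so both carbons end with four bonds to atoms other than hydrogen. The transition state in the calculation is endo: the rest of the alkene's ring, the ring that holds C7 and C6, points to the side of N3.

What follows is electronic energy at B3LYP-D3(BJ)/def2-SVP in the gas phase, with each barrier counted from the complex of the two partners, wherever nothing else is named. The bond orders are of Wiberg's kind, in the IAO basis and the charges are IAO charges. Along the path the bonds change in one stage. The atoms to watch along the path are the pairs C5 with C7 and O1 with C6. In the calculation, 24% of the way along the stretch of the path in which the bonds change, the electronic energy at B3LYP-D3(BJ)/def2-SVP in the gas phase lies 8.8 kcal/mol above the complex of the two partners; C5-C7 measures 2.41 Å (bond order 0.15), O1-C6 measures 2.29 Å (0.15).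

Where does the transition state lie? The transition state comes at 51% of the stretch of the path in which the bonds change. How far have the two forming bonds changed there? The two forming bonds have made 43% of their change in bond order at the transition state, on average: by that measure (under 40% early, over 60% late) it is central; where it lies on the way, in per cent of the stretch, is another measure. How high does the transition state stand? The computed value is a barrier of 14.3 kcal/mol in electronic energy above the complex of the two partners at B3LYP-D3(BJ)/def2-SVP in the gas phase. Beside it stands a barrier of 17.1 kcal/mol in electronic energy above the complex of the two partners at ωB97M-V/def2-TZVP//B3LYP-D3(BJ)/def2-SVP in the gas phase.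

Beyond the transition state, the bonds to read are again C5-C7 and O1-C6. Next comes this point: 77% of the way along the stretch of the path in which the bonds change, the electronic energy at B3LYP-D3(BJ)/def2-SVP in the gas phase lies 6.1 kcal/mol above the complex of the two partners; C5-C7 measures 1.67 Å (bond order 0.82), O1-C6 measures 1.86 Å (0.60). The point at 77% of that stretch is not the path's end: its energy stands 18.3 kcal/mol above the minimum at the product end of the path. The calculation gives a reaction energy of -12.2 kcal/mol in electronic energy between the minima at the two ends of the path at B3LYP-D3(BJ)/def2-SVP in the gas phase.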